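`COC(=O)[N-:9]/[N+:3](C)=[N:7]/C.COC[C:1]#[CH:4]>>COC[C:1]1=[CH:4][N:9](C(=O)OC)[N:3](C)[N:7]1C`

`C/[N:7]=[N+:3](\C)[N-:9]C(=O)C(F)(F)F.COC[C:1]#[CH:4]>>COC[C:1]1=[CH:4][N:9](C(=O)C(F)(F)F)[N:3](C)[N:7]1C`

Read from left to right, both reactions drawn here are of one class: each is a 1,3-dipolar cycloaddition of an azimine to an alkyne.

The single change between the two structures is the group on N9: the methoxycarbonyl member carries a methoxycarbonyl group there, and the trifluoroacetyl member a trifluoroacetyl group. Each group is bonded through its carbonyl carbon to N9, and N9 is itself a reacting atom, one that gains a bond. The part that differs, a methoxy group in the methoxycarbonyl member and a trifluoromethyl group in the trifluoroacetyl member, stands on that carbonyl carbon, next to N9. All else is common to the two reactions. The azimine is a chain of three nitrogen atoms, N7, N3 and N9. N7 and N3 each carry a methyl group, N3 bears the formal positive charge, N9 bears the formal negative charge, and N7-N3 is drawn as a double bond. The alkyne is a terminal one: C4 carries a hydrogen atom and C1 a methoxymethyl group. In both members two bonds form, N7-C1 and N9-C4, and none is drawn as breaking. N7-N3 drops to a single bond, and C1-C4, a triple bond in the alkyne, is a double bond in the product. Each product is a neutral five-membered ring of C1, C4, N9, N3 and N7, with the varied group still on N9.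

Each structure is the one optimised at B3LYP-D3(BJ)/def2-SVP, whatever the level of its energy; gaps of 1.0 kcal/mol or less are left uncalled; all barriers here are electronic energies in the gas phase; a barrier means, for both members, the height above the separated molecules. The methoxycarbonyl member's barrier stands at 5.7 kcal/mol and the trifluoroacetyl member's at 4.3 kcal/mol at B3LYP-D3(BJ)/def2-SVP, a gap of 1.4 kcal/mol with the trifluoroacetyl member as the lower. At ωB97M-V/def2-TZVP the barrier is 10.9 kcal/mol for the methoxycarbonyl member and 11.1 kcal/mol for the trifluoroacetyl member; at 0.2 kcal/mol apart the two are too close to call. The change from B3LYP-D3(BJ)/def2-SVP to ωB97M-V/def2-TZVP moves the methoxycarbonyl member's barrier by +5.2 kcal/mol and the trifluoroacetyl member's by +6.8 kcal/mol; with its sign, as the trifluoroacetyl member's barrier less the methoxycarbonyl member's, the gap reads -1.4 kcal/mol and then +0.2 kcal/mol: a move of 1.6 kcal/mol. For the 354 pairs counted in this class, which 297 reactions make up, the same change of level moves a barrier by 6.0 kcal/mol in the median and a pair's gap by 0.5 kcal/mol, sizes without sign; eight of ten gaps move by 1.6 kcal/mol or less; where the gap is called at B3LYP-D3(BJ)/def2-SVP, in 213 pairs, the order holds at ωB97M-V/def2-TZVP in 187, turns in 1 and is too close to call in 25; the class's count takes in this pair too. Turning to a further pair of the class, carry the gap over from B3LYP-D3(BJ)/def2-SVP to ωB97M-V/def2-TZVP unchanged and allow 1.6 kcal/mol, which covers eight cases of ten; a barrier by itself moves by 6.0 kcal/mol in the median, at least twice as far as a gap (0.5 kcal/mol); what is counted is what the change of level does to a pair's gap, not the error of either level. The gap of this pair moves by 1.6 kcal/mol, which lies within the 1.6 kcal/mol that covers eight cases of ten; the order of the two is called at B3LYP-D3(BJ)/def2-SVP and too close to call at ωB97M-V/def2-TZVP.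

How often such an estimate holds was counted on some computed cases of the class; for further cases it may hold less often.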